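`O=c1o[cH:9][cH:7][cH:2][cH:6]1.C[C:5]([N+](=O)[O-])=[CH2:8]`

The bonds to make are C6-C8 and C9-C5, in the step `O=c1o[cH:9][cH:7][cH:2][cH:6]1.C[C:5]([N+](=O)[O-])=[CH2:8]>>C[C@@:5]1([N+](=O)[O-])[C@H:9]2OC(=O)[C@H:6]([CH:2]=[CH:7]2)[CH2:8]1`. What has to be broken? As drawn, nothing breaks outright. C8-C5 drops to a single bond, C6-C2 and C7-C9 drop to single bonds in the ring, and C2-C7 rises to a double bond. C6 is the ring carbon beside the carbonyl carbon, and C9 is the ring carbon beside the ring oxygen. C8 is the methylene end of the alkene, and C5 carries the methyl and nitro groups. The step drawn here, read from left to right, is a Diels-Alder reaction of a 2-pyrone with an alkene.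

A barrier is always a barrier at some level, so at which level was this structure found? The saddle point and the minima on both sides were optimised at B3LYP-D3(BJ)/def2-SVP, and each other level here is a single point on those geometries. The setting, unless another is named: electronic energy, B3LYP-D3(BJ)/def2-SVP, the gas phase; a barrier is measured from the separated molecules.

How high is the barrier at the geometry's own level? The calculation finds an 11.7 kcal/mol barrier in electronic energy above the separated molecules at B3LYP-D3(BJ)/def2-SVP in the gas phase. Is that number a property of the saddle point alone, or does it depend on the level? The first single point brings a 16.5 kcal/mol barrier in electronic energy above the separated molecules at B3LYP-D3(BJ)/def2-TZVP//B3LYP-D3(BJ)/def2-SVP in the gas phase. A different functional on that same basis set yields a 12.6 kcal/mol barrier in electronic energy above the separated molecules at PBE0-D3(BJ)/def2-TZVP//B3LYP-D3(BJ)/def2-SVP in the gas phase. The third single point returns to the basis set of the optimisation and comes out at a 14.9 kcal/mol barrier in electronic energy above the separated molecules at ωB97X-D/def2-SVP//B3LYP-D3(BJ)/def2-SVP in the gas phase.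

What about the two ends of the path, the separated molecules and the bridged product? The geometry's own level yields a reaction energy of -26.4 kcal/mol in electronic energy between the separate, relaxed molecules of the two sides at B3LYP-D3(BJ)/def2-SVP in the gas phase. The first single point brings a reaction energy of -19.2 kcal/mol in electronic energy between the separate, relaxed molecules of the two sides at B3LYP-D3(BJ)/def2-TZVP//B3LYP-D3(BJ)/def2-SVP in the gas phase. The second has a reaction energy of -30.6 kcal/mol in electronic energy between the separate, relaxed molecules of the two sides at PBE0-D3(BJ)/def2-TZVP//B3LYP-D3(BJ)/def2-SVP in the gas phase. The third has a reaction energy of -34.2 kcal/mol in electronic energy between the separate, relaxed molecules of the two sides at ωB97X-D/def2-SVP//B3LYP-D3(BJ)/def2-SVP in the gas phase.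

One question remains for the barrier: how large is each shift, and in which direction, when set against the geometry's own level? Take the single points in the same order. In electronic energy in the gas phase, the change from B3LYP-D3(BJ)/def2-SVP to B3LYP-D3(BJ)/def2-TZVP//B3LYP-D3(BJ)/def2-SVP raises the barrier, counted from the separated molecules, by 4.8 kcal/mol. Now the second single point. In electronic energy in the gas phase, the change from B3LYP-D3(BJ)/def2-SVP to PBE0-D3(BJ)/def2-TZVP//B3LYP-D3(BJ)/def2-SVP moves the barrier, counted from the separated molecules, by 0.9 kcal/mol, which counts as about the same. And the third. In electronic energy in the gas phase, the change from B3LYP-D3(BJ)/def2-SVP to ωB97X-D/def2-SVP//B3LYP-D3(BJ)/def2-SVP raises the barrier, counted from the separated molecules, by 3.2 kcal/mol.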